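Let us put both partners on the board and read what is drawn. One is `C[CH:4]=[N+:3]=[N-:5]`: C4 carries a methyl group and a hydrogen and is doubly bonded to N3, which bears the formal positive charge; N5, at the open end, bears the formal negative charge. The other is `CS[CH:1]=[CH2:6]`: C1 carries the methylthio group, and C6 is the plain methylene end of the double bond. The product is `CS[C@@H:1]1[N:5]=[N:3][C@H:4](C)[CH2:6]1`, a ring of five atoms in which C1, N5, N3, C4 and C6 all take part.

What must happen to get there? C4-C6 forms, joining the methyl-bearing carbon to the methylene end. N5-C1 forms, joining the terminal nitrogen to the carbon that holds sulfur. Within the alkene, C6-C1 drops to a single bond. Within the other partner, C4-N3 drops to a single bond. The reacting atoms close a ring of five at the transition state, and two stereocentres, C1 and C4, are set in the product.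

That leaves us several questions. Does the path run through one stage or through several? Where along it does the transition state lie? How high is it? And where does each of the two new bonds stand at a given point of the path?

We need two conventions for what comes next. For the bonds, the charges are IAO charges and the bond orders are of Wiberg's kind, in the IAO basis. For the energies, barriers are counted from the complex of the two partners; unless something else is named they are given in electronic energy, in the gas phase, at B3LYP-D3(BJ)/def2-SVP.

On the shape of the path, the calculation tells us that the path has a single stage. Now we walk along it from the reactant end and look at the two contacts that close the ring, carbon to carbon and nitrogen to carbon. The calculation finds that 25% into the stretch of the path in which the bonds change, the electronic energy at B3LYP-D3(BJ)/def2-SVP in the gas phase stands at 14.1 kcal/mol above the complex of the two partners; C4-C6 is 2.31 Å long (bond order 0.23), N5-C1 is 2.49 Å long (0.17).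

Where is the top? According to the calculation, the transition state comes at 35% of the stretch of the path in which the bonds change, and judged by how far the bond changes have come, the transition state is early. For its height the calculation gives a barrier of 15.4 kcal/mol in electronic energy above the complex of the two partners at B3LYP-D3(BJ)/def2-SVP in the gas phase. On the same geometries it gives a barrier of 17.2 kcal/mol in electronic energy above the complex of the two partners at ωB97M-V/def2-TZVP//B3LYP-D3(BJ)/def2-SVP in the gas phase.

How do the two new bonds fare past the top? For the carbon-carbon contact, the calculation finds that C4-C6 reaches half of its change at 42% of the stretch of the path in which the bonds change. For the nitrogen-carbon contact, N5-C1 reaches half of its change at 54% of that stretch.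

Finally we move on toward the product end and look once more at the same two distances and at the energy. There the calculation finds that 76% into the stretch of the path in which the bonds change, the electronic energy at B3LYP-D3(BJ)/def2-SVP in the gas phase stands at -9.7 kcal/mol above the complex of the two partners; C4-C6 is 1.64 Å long (bond order 0.92), N5-C1 is 2.00 Å long (0.69).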